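`C/[N+:3]([CH2-:6])=[CH:1]/C#N.NC(=O)[CH:7]=[CH2:5]>>C[N:3]1[CH2:6][CH2:5][C@H:7](C(N)=O)[C@H:1]1C#N`

`C/[N+:3]([CH2-:6])=[CH:1]/C#N.C1CC1[CH:7]=[CH2:5]>>C[N:3]1[CH2:6][CH2:5][C@@H:7](C2CC2)[C@@H:1]1C#N`

Taken from left to right as drawn, the one reaction is a 1,3-dipolar cycloaddition of an azomethine ylide to an alkene and so is the other.

The single change between the two drawings is the group on C7: a carbamoyl group in the carbamoyl member, a cyclopropyl ring in the cyclopropyl member. On the left-hand side of each reaction stand two molecules. One is the same azomethine ylide in both: N3 carries a methyl group and the positive charge, C6 is the methylene end with the negative charge, and C1 holds the cyano group. The other is an alkene, with C7 double-bonded to the terminal methylene C5. Each right-hand side is a single molecule with a five-membered ring of four carbons and one nitrogen. The ring runs N3, C6, C5, C7, C1 and back to N3. C1-C7 forms and C6-C5 forms. C7-C5 drops to a single bond. The carbon-nitrogen double bond of the ylide is gone, with a single bond in its place, and the two formal charges are gone too. The changed group sits directly on C7, an atom whose bonds change, on both sides. On the left, C7 is an alkene carbon; on the right, it is a ring carbon between C5 and C1. The carbamoyl group is joined to C7 through its carbonyl carbon, the cyclopropyl ring through one of its three carbons.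

Which member has the lower, that is the more negative, reaction energy is said only for differences above 1.0 kcal/mol; the level B3LYP-D3(BJ)/def2-SVP and electronic energy are common to the four reaction energies; a reaction energy is, for both members, the difference between the separate, relaxed molecules of the two sides, left-hand side subtracted from right-hand side; the four numbers rest on the structures optimised in the gas phase. The carbamoyl member has a reaction energy of -59.4 kcal/mol in the gas phase, the cyclopropyl member one of -57.1 kcal/mol, so that the carbamoyl member lies 2.3 kcal/mol lower. The reaction energies in a conductor-like polarizable continuum model of acetonitrile are -52.6 kcal/mol (the carbamoyl member) and -51.4 kcal/mol (the cyclopropyl member); the carbamoyl member's reaction energy is the lower of the two, by 1.2 kcal/mol. The cyclopropyl member's reaction energy less the carbamoyl member's equals the energy of an exchange on paper, in which the cyclopropyl member's reaction runs forwards and the carbamoyl member's backwards. Putting the conductor-like model of acetonitrile in place of the gas phase shifts the carbamoyl member's reaction energy by +6.8 kcal/mol and the cyclopropyl member's by +5.7 kcal/mol; the difference between the two changes by 1.1 kcal/mol, from +2.3 kcal/mol to +1.2 kcal/mol. Within the class (381 counted pairs from 354 reactions), 0.5 kcal/mol is the median size of a difference's change, 4.3 kcal/mol that of a reaction energy's shift; in eight pairs out of ten the change is 1.0 kcal/mol or less; a lower member is named in the gas phase in 298 pairs; in the conductor-like model of acetonitrile that member stays lower in 280, gives way in none, and the call is too close in 18; that count includes this pair. Looking ahead to the next pair of this class, take the difference in the conductor-like model of acetonitrile to be its value in the gas phase: within 1.0 kcal/mol of that value eight times out of ten; the ranking is kept in 280 of 298 ranked pairs; one reaction energy alone shifts by 4.3 kcal/mol in the median, at least double the 0.5 kcal/mol of a difference; the 1.0 kcal/mol reflects how the differences scatter, not how accurate the continuum model is. In this pair the difference changes by 1.1 kcal/mol, outside the rule's 1.0 kcal/mol; the ranking is the same both times: the carbamoyl member lies lower in the gas phase and in the conductor-like model of acetonitrile.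

How often such an estimate holds was counted on some computed cases of the class; for further cases it may hold less often.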